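Two six-membered rings that lose sulfur dioxide, same skeleton, one group swapped. Both reactants, `O=[N+]([O-])c1cccc([C@H:9]2[CH:3]=[CH:7][CH2:8][S@@:2](=O)[O:4]2)c1` and `O=[S@@:2]1[CH2:8][CH:7]=[CH:3][C@H:9](C(F)(F)F)[O:4]1`, have the ring S2, C8, C7, C3, C9, O4, with another oxygen on S2 and a double bond between C3 and C7. C8 is a plain methylene next to sulfur. C9 stands between O4 and C3 and carries the variable group: 3-nitrophenyl in one member, trifluoromethyl in the other. Written out, the two reactions are `O=[N+]([O-])c1cccc([C@H:9]2[CH:3]=[CH:7][CH2:8][S@@:2](=O)[O:4]2)c1>>O=[N+]([O-])c1cccc(/[CH:9]=[CH:3]\[CH:7]=[CH2:8])c1.O=[S:2]=[O:4]` and `O=[S@@:2]1[CH2:8][CH:7]=[CH:3][C@H:9](C(F)(F)F)[O:4]1>>O=[S:2]=[O:4].FC(F)(F)/[CH:9]=[CH:3]\[CH:7]=[CH2:8]`. C8-S2 and C9-O4 break. C7-C3 drops to a single bond, C8-C7 and C3-C9 rise to double bonds, and O4-S2 gains double-bond character. The swap sits directly on C9, an atom that loses a bond.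

The forecaster reasoned that C9 would take on pi character and some positive polarisation as the oxygen left. It expected an aryl ring to help on both counts, by extending conjugation into the new diene and by spreading that positive character. The forecaster judged that the meta nitro group would blunt this help only somewhat. A trifluoromethyl group would offer no pi system, and it would pull electron density through the sigma framework against the polarisation. The forecaster expected the 3-nitrophenyl member to have the lower barrier, and it guessed a size for the gap.

The level is ωB97M-V/def2-TZVP//B3LYP-D3(BJ)/def2-SVP in the gas phase and the energies are given in electronic energy, unless something else is named; a barrier is counted from the minimum at the reactant end of the path. The members are compared by their exo transition states, and the endo ones are left out. On the ordering of the two barriers: the blind forecast that the 3-nitrophenyl member would have the lower barrier holds: the barrier in electronic energy above the minimum at the reactant end of the path at ωB97M-V/def2-TZVP//B3LYP-D3(BJ)/def2-SVP in the gas phase for the 3-nitrophenyl member, 24.7 kcal/mol, is lower than that for the trifluoromethyl member, 32.4 kcal/mol. The blind forecast of 3.0 kcal/mol for the gap by which the 3-nitrophenyl member would lie below the other, both barriers taken in electronic energy above the minimum at the reactant end of the path at ωB97M-V/def2-TZVP//B3LYP-D3(BJ)/def2-SVP in the gas phase, came out 4.7 kcal/mol too small. In the calculation, the barrier in electronic energy above the minimum at the reactant end of the path at ωB97M-V/def2-TZVP//B3LYP-D3(BJ)/def2-SVP in the gas phase of the trifluoromethyl member lies 7.7 kcal/mol above that of the 3-nitrophenyl member.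

Now the two transition states, bond by bond. The changed group stands on C9. The next bond to ask about is C9-O4. In the optimised structures, C9-O4 at the transition state of the trifluoromethyl member, 1.94 Å, is shorter than that bond at the transition state of the 3-nitrophenyl member, 1.99 Å. The bond orders are of Wiberg's kind, in the IAO basis, at B3LYP-D3(BJ)/def2-SVP. For the same bond, the share of its change in bond order that C9-O4 has made at the transition state of the 3-nitrophenyl member, 59%, and that at the transition state of the trifluoromethyl member, 58%, are about the same.

The other breaking bond, C8-S2, sits at the methylene end of the ring. At the saddle points, C8-S2 at the transition state of the 3-nitrophenyl member, 2.27 Å, is shorter than that bond at the transition state of the trifluoromethyl member, 2.37 Å. In bond order, the share of its change in bond order that C8-S2 has made at the transition state of the trifluoromethyl member, 57%, is larger than that at the transition state of the 3-nitrophenyl member, 50%.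

Along the path, the transition state is central in both members. At the product end of the computed path, the reaction energy in electronic energy between the minima at the two ends of the path at ωB97M-V/def2-TZVP//B3LYP-D3(BJ)/def2-SVP in the gas phase for the trifluoromethyl member, 5.6 kcal/mol, is higher than that for the 3-nitrophenyl member, 4.1 kcal/mol.

For comparison, the calculation also has an 18.5 kcal/mol barrier in electronic energy above the minimum at the reactant end of the path at B3LYP-D3(BJ)/def2-SVP in the gas phase for the 3-nitrophenyl member. Beside it stands a 25.0 kcal/mol barrier in electronic energy above the minimum at the reactant end of the path at B3LYP-D3(BJ)/def2-SVP in the gas phase for the trifluoromethyl member.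

Does the C8-S2 distance go along with the barrier here?

In this pair the lower barrier in electronic energy above the minimum at the reactant end of the path at ωB97M-V/def2-TZVP//B3LYP-D3(BJ)/def2-SVP in the gas phase goes with the shorter C8-S2 distance at the transition state.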